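As drawn in `N#C[C:3]1=[C:7](C#N)[C@H:5]2[CH2:4][CH2:11][C@@H:1]1[CH:8]=[C:9]2c1cccc(Cl)c1>>N#C[c:3]1[c:7](C#N)[cH:5][c:9](-c2cccc(Cl)c2)[cH:8][cH:1]1.[CH2:4]=[CH2:11]`, a cyano group sits on each of C3 and C7, the two carbons of one double bond, and a meta-chlorophenyl group sits on C9, one end of the other double bond. The step drawn here, read from left to right, is a retro-Diels-Alder loss of an alkene from a bicyclooctadiene to an arene.

The reactant `N#C[C:7]1=[C:3](C#N)[C@H:1]2[CH:8]=[C:9](c3cccc(Cl)c3)[C@@H:5]1[CH2:4][CH2:11]2` has two ring-junction carbons, C1 and C5, and each bears one hydrogen. Three bridges of two carbons run between them. In the first, C3 is joined to C1 and C7 to C5. In the second, C8 is joined to C1 and C9 to C5, and C8 bears one hydrogen. The third is saturated: C11 is joined to C1 and C4 to C5, and both are methylene carbons with no substituent. Any two bridges, with the junction carbons, make a six-membered ring, which gives three such rings in the drawing. The chlorine stands on the aryl ring, meta to the carbon joined to C9, and the bonds of that ring stay as drawn.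

Two bonds break: C5-C4 and C1-C11. They are the two that tie the saturated bridge to the junction carbons. C11-C4 rises to a double bond, and this pair of carbons departs as ethene, `C=C`. The other six carbons, C1, C3, C7, C5, C9 and C8, stay in one ring. Within that ring, C5-C7, C5-C9, C3-C1 and C1-C8 gain double-bond character, and C7-C3 and C8-C9 lose double-bond character. What is new in `N#C[c:3]1[cH:1][cH:8][c:9](-c2cccc(Cl)c2)[cH:5][c:7]1C#N` is the benzene ring over these six carbons, which keeps its two cyano groups on C3 and C7, its aryl group on C9, and hydrogens on C1, C5 and C8.

B3LYP-D3(BJ)/def2-SVP, gas phase, for energies, geometries and harmonic frequencies alike; in this class one molecule passes through the saddle point, and both barriers count from the reactant at its lowest located minimum. Added here is the change in zero-point energy, the energy that a molecule's vibrations keep even at absolute zero. In electronic energy 30.9 kcal/mol, with zero-point energy 28.0 kcal/mol: this reaction's correction comes to -2.9 kcal/mol. In the 113 reactions counted for this class the median correction is -2.7 kcal/mol, four in five from -3.0 kcal/mol to -2.5 kcal/mol. A margin of 0.3 kcal/mol around the electronic barrier less 2.7 kcal/mol took in at least four in five of these reactions: keep it for a further reaction. Here: 30.9 kcal/mol less 2.7 kcal/mol leaves 28.2 kcal/mol, against 28.0 kcal/mol computed: 0.2 kcal/mol apart, inside the margin.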